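The reactant `C[C:7](=[CH2:8])[CH:3](N)[CH:5](C)[CH3:2]` carries an amino group on C3. On one side C3 is joined to C7, which bears a methyl group and the terminal methylene C8. On the other side C3 is joined to C5, which holds two methyl groups; one of them is C2, and H2 is one of its hydrogens. Read from C8 through C7, C3, C5 and C2 to H2, the chain places the hydrogen at one end and the methylene carbon at the other.

The products are `C[CH:5]=[CH2:2]` and `C[C:7]([CH3:8])=[CH:3]N`. Going from one side of the equation to the other, C8-H2 forms, while H2-C2 breaks and C3-C5 breaks. C5-C2 rises to a double bond in the propene fragment, C7-C3 rises to a double bond next to the amino group, and C8-C7 drops to a single bond. At the saddle point the reacting atoms form a ring of six atoms. The whole step reads `C[C:7](=[CH2:8])[CH:3](N)[CH:5](C)[CH3:2]>>C[CH:5]=[CH2:2].C[C:7]([CH3:8])=[CH:3]N`.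

The saddle point and the minima on both sides of it were optimised at B3LYP-D3(BJ)/def2-SVP; every other level enters as an energy evaluation on those same structures. Two questions are open. How high is the barrier for this fragmentation at the level of the optimisation? And how far does the number differ when other levels are applied?

As a convention, energies are given in electronic energy at B3LYP-D3(BJ)/def2-SVP in the gas phase, unless something else is named, and a barrier is counted from the minimum at the reactant end of the path. The optimisation level itself yields a barrier of 51.8 kcal/mol in electronic energy above the minimum at the reactant end of the path at B3LYP-D3(BJ)/def2-SVP in the gas phase. The fragmentation comes with a reaction energy in electronic energy between the minima at the two ends of the path at B3LYP-D3(BJ)/def2-SVP in the gas phase that comes to 16.3 kcal/mol.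

The related level that lacks the correction term is taken next, and there the calculation finds a barrier of 52.4 kcal/mol in electronic energy above the minimum at the reactant end of the path at B3LYP/def2-SVP//B3LYP-D3(BJ)/def2-SVP in the gas phase. Set against the optimisation level, in electronic energy in the gas phase, the change from B3LYP-D3(BJ)/def2-SVP to B3LYP/def2-SVP//B3LYP-D3(BJ)/def2-SVP moves the barrier, counted from the minimum at the reactant end of the path, by 0.6 kcal/mol, which counts as about the same. Its counterpart for the two ends of the path is a reaction energy in electronic energy between the minima at the two ends of the path at B3LYP/def2-SVP//B3LYP-D3(BJ)/def2-SVP in the gas phase that comes to 13.4 kcal/mol.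

Two further levels remain. For the former of them the result is a barrier of 58.2 kcal/mol in electronic energy above the minimum at the reactant end of the path at M06-2X/def2-TZVP//B3LYP-D3(BJ)/def2-SVP in the gas phase. Here, in electronic energy in the gas phase, the change from B3LYP-D3(BJ)/def2-SVP to M06-2X/def2-TZVP//B3LYP-D3(BJ)/def2-SVP raises the barrier, counted from the minimum at the reactant end of the path, by 6.4 kcal/mol. This level also gives a reaction energy in electronic energy between the minima at the two ends of the path at M06-2X/def2-TZVP//B3LYP-D3(BJ)/def2-SVP in the gas phase that comes to 18.4 kcal/mol.

The remaining level returns a barrier of 60.2 kcal/mol in electronic energy above the minimum at the reactant end of the path at ωB97M-V/def2-TZVP//B3LYP-D3(BJ)/def2-SVP in the gas phase, accompanied by a reaction energy in electronic energy between the minima at the two ends of the path at ωB97M-V/def2-TZVP//B3LYP-D3(BJ)/def2-SVP in the gas phase that comes to 18.8 kcal/mol. For this saddle point, in electronic energy in the gas phase, the change from B3LYP-D3(BJ)/def2-SVP to ωB97M-V/def2-TZVP//B3LYP-D3(BJ)/def2-SVP raises the barrier, counted from the minimum at the reactant end of the path, by 8.4 kcal/mol.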